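`COC[n:1]1[n:3][c:6](-c2ccccc2)[o:9][c:4]1=O`

A methoxymethyl group sits on N1 and a phenyl group on C6 in the labelled reaction `COC[n:1]1[n:3][c:6](-c2ccccc2)[o:9][c:4]1=O>>COC[N-:1][N+:3]#[C:6]c1ccccc1.O=[C:4]=[O:9]`. As drawn, from left to right, this step is a loss of carbon dioxide from a 1,3,4-oxadiazol-2(3H)-one to a nitrile imine.

The reactant is a single five-membered ring, read round from N1 through N3, C6, O9 and C4 and back to N1. It holds three heteroatoms: the neighbouring nitrogens N1 and N3, and the ring oxygen O9. N1 is bonded to N3, to C4 and to the methylene end of the methoxymethyl group, whose oxygen carries a methyl group. That ether oxygen has no label and stands outside the ring. N3 bears no substituent; its two neighbours are N1 and C6. C6 lies between N3 and O9 and also bears the phenyl group. C4 lies between O9 and N1 and bears a carbonyl oxygen outside the ring, which also has no label.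

Two bonds break, C6-O9 and N1-C4, and both are ring bonds. Their loss divides the ring into two fragments, with N1, N3 and C6 in one and C4 and O9 in the other. In the small fragment, C4-O9 rises to a double bond, and C4 now bears two doubly bonded oxygens as carbon dioxide. In the open chain, C6-N3 is drawn as a triple bond. C6 now bears the phenyl group and N3 alone, N3 carries a formal positive charge, and N1 carries a formal negative charge, with the methoxymethyl group as its one substituent.

Gas phase, electronic energies, barriers from the reactant at its lowest located minimum; the geometries come from B3LYP-D3(BJ)/def2-SVP. 56.3 kcal/mol at M06-2X/def2-TZVP, 57.8 kcal/mol at ωB97M-V/def2-TZVP: this step's barrier moves by +1.5 kcal/mol between the two. That move has a median of +0.8 kcal/mol in its class (82 steps computed alike) and runs from +0.5 kcal/mol to +1.4 kcal/mol in eight of ten: this step lies over the upper end of that span. Add the class's median to a barrier at M06-2X/def2-TZVP: in eight of ten or more of these steps the sum lay within 0.6 kcal/mol of the barrier at ωB97M-V/def2-TZVP; on a next step of the class allow for as much. This step's own sum, 57.1 kcal/mol, misses its barrier at ωB97M-V/def2-TZVP by 0.7 kcal/mol: more than the allowance; with nothing added the two barriers lie 1.5 kcal/mol apart; this step is one of the 82 steps counted.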